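`N#CC[N:9]=[N+:1]=[N-:2].Clc1ccc(C[C:3]#[CH:7])cc1`

Let us start with what sits where on the board. The azide chain runs N9, N1, N2, and N9 carries a cyanomethyl group: a methylene with a cyano group behind it. N1 bears the formal positive charge and N2 the formal negative one. The alkyne is C3 and C7: C3 carries a methylene leading to a para-chlorophenyl ring, and C7 is the terminal carbon with its hydrogen. Here is the whole change as drawn: `N#CC[N:9]=[N+:1]=[N-:2].Clc1ccc(C[C:3]#[CH:7])cc1>>N#CC[n:9]1[n:1][n:2][c:3](Cc2ccc(Cl)cc2)[cH:7]1`.

As drawn, from left to right, this step is a 1,3-dipolar cycloaddition of an azide to an alkyne.

Two bonds form, N9-C7 and N2-C3. The product has a five-membered ring, with the cyanomethyl group on N9 and the chlorobenzyl group on C3.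

What can we say from the structures alone? The forecaster reasoned that the cyanomethyl group would make the azide a slightly better acceptor. It thought this would help only marginally because the alkyne was unactivated. The forecaster judged the chlorobenzyl group to be a simple alkyl substituent. The forecaster expected the bending of the azide and the distortion of the alkyne to dominate the barrier. For the far end of the path, the forecaster reasoned that two pi bonds would be traded for two sigma bonds and that an aromatic five-membered ring would form. It expected a strongly negative reaction energy.

Before we write any energy down, we fix our terms: unless something else is named, barriers are counted from the separated molecules and given in electronic energy, in the gas phase, at ωB97M-V/def2-TZVP//B3LYP-D3(BJ)/def2-SVP. On that footing the calculation gives a 19.5 kcal/mol barrier above the separated molecules, in electronic energy at ωB97M-V/def2-TZVP//B3LYP-D3(BJ)/def2-SVP in the gas phase. The blind forecast of 25.0 kcal/mol for the barrier in electronic energy above the separated molecules at ωB97M-V/def2-TZVP//B3LYP-D3(BJ)/def2-SVP in the gas phase came out 5.5 kcal/mol too high.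

Now we walk away from the bare electronic energy, one kind at a time, at the same saddle point. Zero-point energy comes first, and we write a 20.3 kcal/mol barrier above the separated molecules, in electronic energy with zero-point energy at ωB97M-V/def2-TZVP//B3LYP-D3(BJ)/def2-SVP in the gas phase. For the enthalpy we have a 20.0 kcal/mol barrier above the separated molecules, in enthalpy at ωB97M-V/def2-TZVP//B3LYP-D3(BJ)/def2-SVP in the gas phase. The free energy brings us to a 31.9 kcal/mol barrier above the separated molecules, in free energy (harmonic, 1 atm) at ωB97M-V/def2-TZVP//B3LYP-D3(BJ)/def2-SVP in the gas phase. On the geometry's own method, the barrier, counted from the separated molecules, rises by 12.4 kcal/mol when free energy (harmonic, 1 atm) takes the place of electronic energy at B3LYP-D3(BJ)/def2-SVP in the gas phase.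

The treatment of low modes after Grimme gives each vibration an entropy between that of a harmonic oscillator and that of a free rotor, closer to the rotor the softer the vibration, while zero-point energy and enthalpy stay harmonic. With that treatment we reach a 33.6 kcal/mol barrier above the separated molecules, in free energy (low modes after Grimme, 1 atm) at ωB97M-V/def2-TZVP//B3LYP-D3(BJ)/def2-SVP in the gas phase. Changing the standard state, we write a 30.0 kcal/mol barrier above the separated molecules, in free energy (harmonic, 1 M) at ωB97M-V/def2-TZVP//B3LYP-D3(BJ)/def2-SVP in the gas phase. Both changes at once give a 31.8 kcal/mol barrier above the separated molecules, in free energy (low modes after Grimme, 1 M) at ωB97M-V/def2-TZVP//B3LYP-D3(BJ)/def2-SVP in the gas phase.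

Next we hold the structures still and change only the method. The barrier in electronic energy above the separated molecules in the gas phase, always with the saddle point and the minima on both sides as optimised at B3LYP-D3(BJ)/def2-SVP, comes to 13.4 kcal/mol at B3LYP-D3(BJ)/def2-SVP, 13.7 kcal/mol at PBE0-D3(BJ)/def2-SVP, 16.8 kcal/mol at PBE0-D3(BJ)/def2-TZVP, 21.5 kcal/mol at ωB97X-D/def2-TZVP and 19.5 kcal/mol at ωB97M-V/def2-TZVP. Taking the entries in turn, with B3LYP-D3(BJ)/def2-SVP as the reference, PBE0-D3(BJ)/def2-SVP//B3LYP-D3(BJ)/def2-SVP moves the barrier, counted from the separated molecules, by no more than 0.3 kcal/mol, in electronic energy in the gas phase: the two values count as about the same. Next along the row, with B3LYP-D3(BJ)/def2-SVP as the reference, PBE0-D3(BJ)/def2-TZVP//B3LYP-D3(BJ)/def2-SVP gives a barrier, counted from the separated molecules, that is 3.4 kcal/mol higher, in electronic energy in the gas phase. And then, with B3LYP-D3(BJ)/def2-SVP as the reference, ωB97X-D/def2-TZVP//B3LYP-D3(BJ)/def2-SVP gives a barrier, counted from the separated molecules, that is 8.1 kcal/mol higher, in electronic energy in the gas phase.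

Where does the step lead? The path closes on a reaction energy of -69.0 kcal/mol between the minima at the two ends of the path, in electronic energy at ωB97M-V/def2-TZVP//B3LYP-D3(BJ)/def2-SVP in the gas phase. We also note a reaction energy of -68.1 kcal/mol between the minima at the two ends of the path, in electronic energy at B3LYP-D3(BJ)/def2-SVP in the gas phase. The free molecules give a reaction energy of -74.3 kcal/mol between the separate, relaxed molecules of the two sides, in electronic energy at ωB97M-V/def2-TZVP//B3LYP-D3(BJ)/def2-SVP in the gas phase. The blind forecast of -62.0 kcal/mol for the reaction energy in electronic energy between the separate, relaxed molecules of the two sides at ωB97M-V/def2-TZVP//B3LYP-D3(BJ)/def2-SVP in the gas phase came out 12.3 kcal/mol too high.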